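A: Take the structures as drawn: `C(C([C@@H](/[CH:2]=[N:3]/c1ccc(cc1)F)C)=O)CCCCCC.C1C[N:9]([C:8]2CCCC[CH:4]=2)[C@@H](C1)[C:11](=O)[OH:6]>>C(CCCCC([C@H](C)[C@@H:2]([C@H:4]1CCCC/[C:8]1=[N+:9]1\CCC[C@H]1[C:11](=O)[O-:6])[NH:3]c1ccc(cc1)F)=O)CC`. C2 is the imine carbon; it bears one hydrogen and is bonded to a stereocentre that carries a methyl group and a ketone carbonyl. N3 carries a fluorophenyl ring. C4 is a ring carbon with one hydrogen, double-bonded to C8, and C8 bears N9 of the proline ring. The carboxylic acid on that ring holds H6 on O6.

B: Which bonds have to change?

A: C2-C4 forms, N3-H6 forms and H6-O6 breaks. The drawing shows an addition of a proline enamine to an imine.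

B: What would one expect from the structures?

A: The forecaster reasoned that the acid should activate the imine strongly and that the nitrogen lone pair of the enamine should push electron density into C4. It expected the separation of charge, the branching next to C2 and the substituted enamine to raise the barrier. The forecaster judged that the imine should be a very good electrophile once protonated, so the carbon-carbon bond should be moderately early to central at the saddle point.

B: And the proton?

A: The forecaster argued that N3 should be considerably more basic than the carboxylate. It expected H6 to move to neutralize the charge on N3, with the H6-O6 bond stretched beyond its normal length.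

B: What does the transition state look like?

A: The saddle point shows 2.33 Å for C2-C4 and 1.05 Å for N3-H6 and 1.65 Å for H6-O6 at the saddle. On the carbon-carbon distance, the guess of 2.05 Å for C2-C4 lay 0.28 Å too short. The forecast of 1.20 Å for H6-O6 was 0.45 Å too short.

B: What are those lengths set against?

A: The computation returns an H6-O6 separation of 0.99 Å at the reactant end, then C2-C4 at 1.58 Å at the product end of the path and N3-H6 at 1.02 Å at the product end.

B: What else describes the bonding at the saddle point?

A: The Wiberg bond orders were taken from GFN2-xTB. The two bonds to H6 show an N3-H6 bond order of 0.80 at the transition state and an H6-O6 bond order of 0.09. For the carbon-carbon contact, the optimised structure shows a C2-C4 bond order of 0.30. Around the enamine, the values are a C8-C4 bond order of 1.42 and an N9-C8 bond order of 1.35. At the imine and the carboxyl group, they are a C2-N3 bond order of 1.41 and an O6-C11 bond order of 1.43.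

B: And the barrier?

A: Barriers start from the two partners' complex, as gas-phase free energy (Grimme's treatment of low modes, 1 atm and 298 K), unless said otherwise. The neural network potential OrbMol v2 gave both energies and geometries. This step carries a barrier that comes to 19.4 kcal/mol. The blind forecast of 14.0 kcal/mol for the barrier proved 5.4 kcal/mol too low. The barrier rests on a single starting conformer.

B: Where does the step stop?

A: The computation yields a reaction energy of 1.6 kcal/mol between the path's two minima. The potential approximates ωB97M-V/def2-TZVPD. To agree with DFT on steps of this kind, the energy of the saddle point was lowered by three tenths of a kcal/mol.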